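Two drawings come before any number. The thiophenolate member is `c12c(cccc1)oc(CC)c2C(c1c[c:2](nc(Cl)c1)[Cl:8])=O.c1ccccc1[S-:3]>>c1cc(ccc1)[S:3][c:2]1nc(cc(C(=O)c2c(CC)oc3c2cccc3)c1)Cl.[Cl-:8]`, and the methanethiolate member is `c1(CC)c(C(c2c[c:2](nc(Cl)c2)[Cl:8])=O)c2c(o1)cccc2.C[S-:3]>>c12ccccc2oc(CC)c1C(=O)c1cc(Cl)n[c:2](c1)[S:3]C.[Cl-:8]`. In both, C2 is a pyridine ring carbon that bears Cl8 and stands next to the ring nitrogen. The same ring carries a second chlorine, and a ketone sits on the ring carbon opposite that nitrogen. S3 bears the negative charge in the reactant. What differs between the members? S3 carries a phenyl ring in one and a methyl group in the other. In both, C2-S3 forms and C2-Cl8 breaks. Each step is an attack of an anionic nucleophile at an aromatic carbon that bears a halogen.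

What should one expect from that alone? The forecaster reasoned that in the gas phase the bare anions would keep their own reactivity. It reasoned that methanethiolate held its charge tightly on sulfur. The forecaster thought that the charge of thiophenolate spread into the phenyl ring. It argued that this spread would be partly lost as sulfur committed to the new bond. The forecaster judged that the difference between the anions would reach the transition state only in part, because bond formation would be partial there. It also expected methanethiolate to bind more strongly to the ring in the reactants, which should narrow the difference. The forecaster expected the methanethiolate member to have the lower barrier, by a gap that would be only part of the difference between the anions.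

Values are gas-phase electronic energy, counted from the two partners' complex. The source of the energies and coordinates is a neural network potential named OrbMol v2. For the two barriers, the blind forecast that the methanethiolate member would have the lower barrier holds: the barrier for the methanethiolate member, 4.4 kcal/mol, is lower than that for the thiophenolate member, 16.7 kcal/mol. How wide is the gap between them? The barrier of the methanethiolate member lies 12.3 kcal/mol below that of the thiophenolate member. The blind guess of 4.0 kcal/mol for the gap by which the methanethiolate member would lie below the other, turned out 8.3 kcal/mol too small. The barrier starts from one conformer and arrangement of the partners, and a lower one may exist.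

Does a barrier alone say what the saddle points look like? It has to be asked bond by bond. S3 is the atom of the changed partner. What does C2-S3 measure at each saddle point? C2-S3 at the transition state of the methanethiolate member, 2.42 Å, is longer than that bond at the transition state of the thiophenolate member, 2.22 Å. And the bond that breaks, on the carbon that both partners share? C2-Cl8 at the transition state of the methanethiolate member, 1.78 Å, is shorter than that bond at the transition state of the thiophenolate member, 1.82 Å. One question remains: what is the energy of the products against the reactants in each member? The reaction energy from one end of the path to the other, where the products lie together as one complex for the thiophenolate member, -9.7 kcal/mol, is higher than that for the methanethiolate member, -40.7 kcal/mol. The potential approximates ωB97M-V in def2-TZVPD. A correction fitted to DFT on similar steps lowered the energy of the saddle point by three tenths of a kcal/mol.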